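`C[C:7]#[N+:9][CH2-:1].CCO[C:2](C)=[CH2:8]`

Two bonds have to be made in this step, C7-C8 and C1-C2, and the labelled reaction shows where each one goes: `C[C:7]#[N+:9][CH2-:1].CCO[C:2](C)=[CH2:8]>>CCO[C@@:2]1(C)[CH2:1][N:9]=[C:7](C)[CH2:8]1`. As drawn, from left to right, this step is a 1,3-dipolar cycloaddition of a nitrile ylide to an alkene.

The nitrile ylide on the left, `C[C:7]#[N+:9][CH2-:1]`, is built on the chain C1, N9, C7. At one end of that chain stands C1, a methylene carbon with a formal negative charge. In the middle stands N9, with a formal positive charge, bound to C1 by a single bond and to C7 by a triple bond. At the other end stands C7, which holds a methyl group. The alkene, `CCO[C:2](C)=[CH2:8]`, has a double bond between C2 and C8. C8 is a terminal methylene carbon, and C2 holds a methyl group and an ethoxy group, bound through its oxygen.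

Reading the labels across the arrow, C1 ends up bound to C2, the carbon with the two substituents, and C7 ends up bound to C8, the terminal methylene carbon. In the same step C8-C2 drops to a single bond. The product, `CCO[C@@:2]1(C)[CH2:1][N:9]=[C:7](C)[CH2:8]1`, holds a five-membered ring. Going round it from C2, the atoms are C1, N9, C7 and C8, with N9 doubly bonded to C7. C2 keeps its methyl and ethoxy groups, and C7 keeps its methyl group.

Open at this stage are two questions: how high the barrier stands, and where the transition state lies on the path. What follows is electronic energy at B3LYP-D3(BJ)/def2-SVP in the gas phase, with each barrier counted from the complex of the two partners, wherever nothing else is named. The bond orders are of Wiberg's kind, in the IAO basis.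

The atoms to watch along the path are the pairs C7 with C8 and C1 with C2. Once 25% of the stretch of the path in which the bonds change lies behind, the electronic energy at B3LYP-D3(BJ)/def2-SVP in the gas phase has come to 15.7 kcal/mol above the complex of the two partners; C7-C8 measures 2.51 Å (bond order 0.15), C1-C2 measures 2.59 Å (0.14).

Where does the transition state lie? The transition state lies at 37% of the stretch of the path in which the bonds change. Judged by how far the bond changes have come at the transition state, 26% on average (under 40% early, over 60% late), the transition state is early; the per cent of the stretch says where it lies on the way, which is another measure.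

How high is the barrier at that point? The calculation finds a 17.1 kcal/mol barrier in electronic energy above the complex of the two partners at B3LYP-D3(BJ)/def2-SVP in the gas phase. Beside it stands an 18.4 kcal/mol barrier in electronic energy above the complex of the two partners at ωB97M-V/def2-TZVP//B3LYP-D3(BJ)/def2-SVP in the gas phase. The path runs in one stage.

Then C7-C8 and C1-C2 come up again, at a point beyond the transition state. Once 97% of the stretch of the path in which the bonds change lies behind, the electronic energy at B3LYP-D3(BJ)/def2-SVP in the gas phase has come to 36.3 kcal/mol below the complex of the two partners; C7-C8 measures 1.75 Å (bond order 0.92), C1-C2 measures 1.69 Å (0.90).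

The path goes on beyond the point at 97% of that stretch: the energy there is still 21.9 kcal/mol above the minimum at the product end of the path. The calculation gives a reaction energy of -58.2 kcal/mol in electronic energy between the minima at the two ends of the path at B3LYP-D3(BJ)/def2-SVP in the gas phase. B3LYP-D3(BJ)/def2-SVP puts this step's reaction energy too high: on the same geometries ωB97M-V/def2-TZVP gives -67.2 kcal/mol.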